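State how high the barrier of the step `[N-:6]=[N+:8]=[O:2].COc1cccc([C:3]#[CH:7])c1>>COc1cccc(-[c:3]2[n:6][n:8][o:2][cH:7]2)c1` is, and from where it is counted. In `[CH:7]#[C:3]c1cccc(OC)c1` the aryl ring sits on C3, C7 carries a hydrogen, and the methoxy group stands meta to the alkyne. In `[N-:6]=[N+:8]=[O:2]` N6 is the terminal nitrogen with a negative formal charge, N8 is the central nitrogen with a positive one, and O2 is the other end of the chain. The product `COc1cccc(-[c:3]2[cH:7][o:2][n:8][n:6]2)c1` holds a five-membered ring. N6-C3 and O2-C7 are the two new bonds. As drawn, from left to right, this step is a 1,3-dipolar cycloaddition of nitrous oxide to an alkyne.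

The forecaster reasoned that nitrous oxide would be a sluggish dipole, with low orbitals poorly matched to an ordinary alkyne. It thought that the linear dipole would need strong distortion to reach a bent transition state. The forecaster reasoned that two pi bonds would be traded for two new sigma bonds, and that the conjugated ring should make the step clearly downhill. The forecaster expected a weak nitrogen-oxygen bond in the ring and the lost stabilisation of the linear dipole to trim that gain.

The setting, unless another is named: electronic energy, ωB97M-V/def2-TZVP//B3LYP-D3(BJ)/def2-SVP, the gas phase, with a barrier measured from the separated molecules. The calculation arrives at a barrier of 30.0 kcal/mol at ωB97M-V/def2-TZVP//B3LYP-D3(BJ)/def2-SVP in the gas phase, in electronic energy, above the separated molecules. Concerning the height of the saddle point, the blind forecast of 29.0 kcal/mol for the barrier in electronic energy above the separated molecules at ωB97M-V/def2-TZVP//B3LYP-D3(BJ)/def2-SVP in the gas phase was 1.0 kcal/mol too low, which counts as a hit.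

The count so far starts from the separated molecules. The second zero is the complex that the two partners form. That zero gives a barrier of 32.5 kcal/mol at ωB97M-V/def2-TZVP//B3LYP-D3(BJ)/def2-SVP in the gas phase, in electronic energy, above the complex of the two partners. The gap between the two zeros can also be given directly. Here counted from the complex of the two partners the barrier in electronic energy at B3LYP-D3(BJ)/def2-SVP in the gas phase is 3.8 kcal/mol higher than counted from the separated molecules. One caution: in a basis of this size each partner borrows the other's basis functions once the two are close, which lowers the complex and the transition state by a few kcal/mol against the separated molecules (basis-set superposition).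

The level of theory is the next thing to vary, with the geometries left as they are. With the saddle point and the minima on both sides kept as optimised at B3LYP-D3(BJ)/def2-SVP, the barrier in electronic energy above the separated molecules in the gas phase comes to 24.7 kcal/mol at B3LYP-D3(BJ)/def2-SVP, 28.1 kcal/mol at B3LYP-D3(BJ)/def2-TZVP, 29.3 kcal/mol at ωB97X-D/def2-SVP and 30.0 kcal/mol at ωB97M-V/def2-TZVP. Step by step, going from B3LYP-D3(BJ)/def2-SVP to B3LYP-D3(BJ)/def2-TZVP//B3LYP-D3(BJ)/def2-SVP, in electronic energy in the gas phase, raises the barrier, counted from the separated molecules, by 3.4 kcal/mol. Likewise, going from B3LYP-D3(BJ)/def2-SVP to ωB97X-D/def2-SVP//B3LYP-D3(BJ)/def2-SVP, in electronic energy in the gas phase, raises the barrier, counted from the separated molecules, by 4.6 kcal/mol.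

The step leads to a reaction energy of -45.5 kcal/mol at ωB97M-V/def2-TZVP//B3LYP-D3(BJ)/def2-SVP in the gas phase, in electronic energy, between the separate, relaxed molecules of the two sides. On this far end of the step, the blind forecast of -31.0 kcal/mol for the reaction energy in electronic energy between the separate, relaxed molecules of the two sides at ωB97M-V/def2-TZVP//B3LYP-D3(BJ)/def2-SVP in the gas phase was 14.5 kcal/mol too high. The path itself has a reaction energy of -42.3 kcal/mol at ωB97M-V/def2-TZVP//B3LYP-D3(BJ)/def2-SVP in the gas phase, in electronic energy, between the minima at the two ends of the path. The same two minima also carry a reaction energy of -40.5 kcal/mol at B3LYP-D3(BJ)/def2-SVP in the gas phase, in electronic energy, between the minima at the two ends of the path.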